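`[CH-:8]=[NH2+:5].C=N[CH:2]([NH2:4])[CH2:6]C`

Look at these structures the way the forecaster did, and the first thought would be that C8 should carry carbanion character and attack a saturated carbon. Partner A is `[CH-:8]=[NH2+:5]`, which bears N5 and C8, and partner B is `C=N[CH:2]([NH2:4])[CH2:6]C`, which bears C2, N4, C6 and H4. What has to happen between them? Two bonds form, C8-H4 and C8-C6, and two break, H4-N4 and C6-C2. C8-N5 drops to a single bond and C2-N4 rises to a double bond. You can read the outcome straight off the drawing: the ethyl group leaves C2 for C8, H4 leaves N4 for C8, and the products are `[H]/[N:4]=[CH:2]/N=C` and `C[CH2:6][CH2:8][NH2:5]`. Count the atoms that take part and you find that C8, H4, N4, C2 and C6 close a ring of five at the transition state, with N5 outside it.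

How hard should all this be? The forecaster expected the transfer of H4 to be easy, because a carbanion of this kind should be a very strong base. It reasoned that the carbon-carbon work should be the costly part, since a bond to a saturated methylene would have to break while C8 attacks. The forecaster also argued that the high energy of partner A should make the step strongly downhill, and that this should pull the barrier down. The forecaster judged the height of the barrier by weighing that cost against that driving force. What about the geometry? The forecaster pictured H4 roughly midway between N4 and C8, with the two bonds to it equal in length. It expected both to be stretched beyond normal, because the carbon-carbon changes should lag. It reasoned that the advanced proton transfer and the lagging carbon-carbon changes should balance, and that the transition state should therefore be central.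

Now you turn to the calculation, and you need its terms. Unless something else is named, an energy here is an electronic energy at ωB97M-V/def2-TZVP on geometries from B3LYP-D3(BJ)/def2-SVP in the gas phase, and a barrier is counted from the complex of the two partners. What does it cost to bring the partners into the shape of the saddle point? The 3.2 kcal/mol of electronic energy to distort partner A, the 112.5 kcal/mol of electronic energy to distort partner B and the electronic interaction energy of -71.1 kcal/mol between them add up to the barrier of 44.6 kcal/mol in electronic energy above the separated molecules at B3LYP-D3(BJ)/def2-SVP in the gas phase. Where do the two ends of the path lie relative to each other? Next comes a reaction energy of -36.6 kcal/mol in electronic energy between the minima at the two ends of the path at ωB97M-V/def2-TZVP//B3LYP-D3(BJ)/def2-SVP in the gas phase. How high is the saddle point? The calculation gives a barrier of 57.3 kcal/mol in electronic energy above the complex of the two partners at ωB97M-V/def2-TZVP//B3LYP-D3(BJ)/def2-SVP in the gas phase. The blind forecast of 35.0 kcal/mol for the barrier in electronic energy above the complex of the two partners at ωB97M-V/def2-TZVP//B3LYP-D3(BJ)/def2-SVP in the gas phase lies 22.3 kcal/mol under the calculated value.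

Go to the hydrogen next. Where does H4 sit between its two neighbours? The path closes with C8-H4 measuring 1.10 Å at the product end of the path, and the saddle point has C8-H4 measuring 1.16 Å at the transition state. The forecast of 1.30 Å for C8-H4 is 0.14 Å longer than the calculated value. Now look from the other side. The path opens with H4-N4 measuring 1.03 Å at the reactant end of the path, and the saddle point has H4-N4 measuring 1.64 Å at the transition state. The forecast of 1.30 Å for H4-N4 is 0.34 Å shorter than the calculated value. What about the carbon skeleton? In the optimised structure you see C6-C2 measuring 1.99 Å and C8-C6 measuring 2.49 Å.

Bond orders and charges come in now: by bond order is meant the Wiberg bond order in the IAO basis, by charge the IAO charge, at B3LYP-D3(BJ)/def2-SVP. How much charge has moved between the partners? Partner A has given up 0.35 e of charge at the transition state, and partner B has taken up 0.35 e of charge at the transition state. Does the path pause anywhere? The path runs in one stage. What is the sequence along it? Along the path H4-N4 and C8-H4 change together, and along the path C8-H4 changes before C8-C6. How far has each bond come at the saddle point? Take the two bonds to H4: C8-H4 stands at 77% of its change in bond order at the transition state, and H4-N4 stands at 78% of its change in bond order. Then take the two carbon-carbon bonds: C6-C2 stands at 43% of its change in bond order, and C8-C6 stands at 20% of its change in bond order. The four forming and breaking bonds have made 55% of their change in bond order on average. The blind forecast that the transition state would be central holds: the transition state is central.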